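Notes to self on this pair of paths. Both paths start from the same two molecules, `COC(=O)C[N:8]=[N+:2]=[N-:9]` and `CO[C:5](C)=[CH2:4]`. In the nitrogen chain, N8 carries the methylene that leads to the ester group, N2 is the middle atom and N9 is the terminal one. In the other molecule, C5 holds the methoxy and methyl groups, and C4 is the methylene end of the carbon-carbon double bond. Each path joins the two ends of the nitrogen chain to these two carbons, and two bonds form. The product on each side has a ring of five atoms: N8, N2, N9, C4 and C5. In both products N8-N2 drops to a single bond, and C4-C5 drops to a single bond as well.

The fork lies in which nitrogen meets which carbon. The substituted carbon at substituted nitrogen path is drawn as `COC(=O)C[N:8]=[N+:2]=[N-:9].CO[C:5](C)=[CH2:4]>>COC(=O)C[N:8]1[N:2]=[N:9][CH2:4][C@@:5]1(C)OC`; N8-C5 and N9-C4 form, and the product is `COC(=O)CN1N=NC[C@@]1(C)OC`. The substituted carbon at terminal nitrogen path is drawn as `COC(=O)C[N:8]=[N+:2]=[N-:9].CO[C:5](C)=[CH2:4]>>COC(=O)C[N:8]1[N:2]=[N:9][C@@:5](C)(OC)[CH2:4]1`; N8-C4 and N9-C5 form, and the product is `COC(=O)C[N:8]1[CH2:4][C@:5](C)(OC)[N:9]=[N:2]1`. The two products are isomers, and the methoxy-bearing carbon is bonded to N8 in one and to N9 in the other.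

Bookkeeping for the rest of these notes: charges are IAO charges and bond orders are Wiberg bond orders in the IAO basis, at B3LYP-D3(BJ)/def2-SVP.

Three things are open. How far have the new bonds come at each transition state? How high is each barrier? And what differs between the two transition states?

Geometry goes first. At each transition state the reacting atoms form a ring of five. Does one new bond run ahead of its partner on the substituted carbon at substituted nitrogen path? That saddle point has 2.30 Å for N8-C5 and 2.05 Å for N9-C4 at the transition state of the substituted carbon at substituted nitrogen path. N9-C4 is further along than N8-C5 at the transition state of the substituted carbon at substituted nitrogen path. Now the same look at the other path, whose optimised structure has 2.12 Å for N8-C4 and 2.16 Å for N9-C5 at the transition state of the substituted carbon at terminal nitrogen path. Where do the two saddle points stand along their paths? The transition state is early in both paths.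

Now the heights, and the convention for them: what follows is electronic energy at ωB97M-V/def2-TZVP on geometries from B3LYP-D3(BJ)/def2-SVP in the gas phase, with each barrier counted from the separated molecules, wherever nothing else is named. Setting the two paths side by side, going from the substituted carbon at substituted nitrogen path to the substituted carbon at terminal nitrogen path raises the barrier in electronic energy above the separated molecules at ωB97M-V/def2-TZVP//B3LYP-D3(BJ)/def2-SVP in the gas phase by 5.6 kcal/mol, from 19.4 kcal/mol to 25.0 kcal/mol. The verdict for this pair: the substituted carbon at substituted nitrogen path is favoured over the substituted carbon at terminal nitrogen path, of the paths computed.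

Two further energy comparisons belong in these notes. For the two ring products, the reaction energy in electronic energy between the separate, relaxed molecules of the two sides at ωB97M-V/def2-TZVP//B3LYP-D3(BJ)/def2-SVP in the gas phase on the substituted carbon at substituted nitrogen path, -32.2 kcal/mol, is lower than that on the substituted carbon at terminal nitrogen path, -30.7 kcal/mol. For the two transition states again, the barrier in electronic energy above the separated molecules at B3LYP-D3(BJ)/def2-SVP in the gas phase on the substituted carbon at terminal nitrogen path, 17.4 kcal/mol, is higher than that on the substituted carbon at substituted nitrogen path, 11.9 kcal/mol.

Back to the transition states, this time to their charges, one atom at a time. Take N8, the nitrogen that carries the ester side chain: the charge on N8 at the transition state of the substituted carbon at substituted nitrogen path, -0.28 e, is more negative than that at the transition state of the substituted carbon at terminal nitrogen path, -0.21 e. At the terminal atom, the charge on N9 at the transition state of the substituted carbon at substituted nitrogen path, -0.17 e, and that at the transition state of the substituted carbon at terminal nitrogen path, -0.19 e, are about the same. The two carbons of the former double bond also go in the notes. On the substituted carbon at substituted nitrogen path they have 0.27 e on C5 at the transition state of the substituted carbon at substituted nitrogen path and -0.35 e on C4. On the substituted carbon at terminal nitrogen path they have 0.22 e on C5 at the transition state of the substituted carbon at terminal nitrogen path and -0.30 e on C4.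

Does the charge on N8 at the transition state go along with the barrier here?

In this pair the lower barrier in electronic energy above the separated molecules at ωB97M-V/def2-TZVP//B3LYP-D3(BJ)/def2-SVP in the gas phase goes with the more negative charge on N8 at the transition state.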